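Two molecules on the page, one product: `CC[N+:5](=[CH2:7])[O-:2].CC[CH:3]=[C:8](C)C>>CC[N:5]1[CH2:7][C@H:3](CC)[C:8](C)(C)[O:2]1`.

The forecaster reasoned that an alkene with three alkyl groups should be a good donor. I stop there and read the drawing before I go on.

The step drawn here, read from left to right, is a 1,3-dipolar cycloaddition of a nitrone to an alkene.

Partner A is `[CH2:7]=[N+:5]([O-:2])CC`, which bears O2, N5 and C7, and partner B is `CC[CH:3]=[C:8](C)C`, which bears C3 and C8.

I take the atoms one by one. C7 carries two hydrogens and is double-bonded to N5. N5 bears the ethyl group and the positive charge. O2 carries the negative charge. On the other molecule, C3 carries one hydrogen and an ethyl group, and C8 carries two methyl groups. Two bonds form: C7-C3 and O2-C8. C7-N5 and C3-C8 each drop to a single bond. The ring that closes holds five atoms: N5, C7, C3, C8 and O2. That much is plain from the structures.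

Back to the forecaster. It reasoned that C7, with no substituent, should be an open acceptor for that donor. The forecaster expected C7-C3 to be clearly shorter than O2-C8 at the transition state. O2-C8 should trail because it forms at a carbon flanked by two methyl groups. Now the height of the climb. The forecaster judged that nitrone additions to simple alkenes should have moderate barriers. It reasoned that the three alkyl groups would add cost, and that the new quaternary centre at C8 would add more. The forecaster expected a barrier somewhat above that of a bare nitrone with an unsubstituted alkene. Then the position of the saddle point. The forecaster argued that both new bonds would still be long against their final lengths, and that the alkene would be only partly pyramidalized. It concluded that the transition state would be central.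

Now I open the calculation and take one result at a time. The path has a single stage, and its saddle point has a single imaginary frequency of 398i cm-1.

I settle the distances now. The optimised structure has a C7-C3 distance of 2.14 Å at the transition state. The forecast of 2.17 Å for C7-C3 was 0.03 Å too long, which counts as a hit. The product has a C7-C3 distance of 1.55 Å at the product end of the path.

On to the carbon-oxygen contact. The saddle point shows an O2-C8 distance of 2.18 Å at the transition state. The forecast of 2.38 Å for O2-C8 was 0.20 Å too long. The product has an O2-C8 distance of 1.46 Å at the product end of the path.

I look at the motion across the saddle point. Of the stretching of the two forming bonds in the imaginary mode, C7-C3 makes up 64%.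

Next, the energy. The level is ωB97M-V/def2-TZVP//B3LYP-D3(BJ)/def2-SVP in the gas phase, the energies are given in electronic energy and a barrier is counted from the separated molecules, unless something else is named. The climb comes out as a 13.4 kcal/mol barrier above the separated molecules, in electronic energy at ωB97M-V/def2-TZVP//B3LYP-D3(BJ)/def2-SVP in the gas phase. The blind forecast of 16.5 kcal/mol for the barrier in electronic energy above the separated molecules at ωB97M-V/def2-TZVP//B3LYP-D3(BJ)/def2-SVP in the gas phase was 3.1 kcal/mol too high. For the whole step I have a reaction energy of -35.3 kcal/mol between the separate, relaxed molecules of the two sides, in electronic energy at ωB97M-V/def2-TZVP//B3LYP-D3(BJ)/def2-SVP in the gas phase.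

I turn to the frontier orbitals. The two that matter are the HOMO of partner B at -6.3 eV at B3LYP-D3(BJ)/def2-SVP and the LUMO of partner A at -0.7 eV at B3LYP-D3(BJ)/def2-SVP. The gap from the HOMO of partner A to the LUMO of partner B at B3LYP-D3(BJ)/def2-SVP, 6.7 eV, is larger than the gap from the HOMO of partner B to the LUMO of partner A at B3LYP-D3(BJ)/def2-SVP, 5.7 eV.

Last, the bond orders. Bond orders are Wiberg bond orders in the IAO basis and charges are IAO charges, at B3LYP-D3(BJ)/def2-SVP. The saddle point carries a C7-C3 bond order of 0.41 at the transition state and an O2-C8 bond order of 0.30. Alongside them stand a C7-N5 bond order of 1.36, a C3-C8 bond order of 1.46 and an N5-O2 bond order of 1.21. How far have the new bonds come? C7-C3 has covered 42% of the way to its product bond order, and O2-C8 has covered 33% of the way to its product bond order. On average the two forming bonds stand at 38% of their change in bond order, with a synchronicity of 0.88 at the transition state.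

Where on the path does the saddle point stand? The blind forecast that the transition state would be central does not hold: the saddle point is early.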